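In `CC(=O)c1ccc(S[C:2]([O:6][CH2:9][CH:4]=[CH2:8])=[S:3])cc1>>CC(=O)c1ccc(S[C:2](=[O:6])[S:3][CH2:8][CH:4]=[CH2:9])cc1`, C2 carries three heteroatoms: S3 on a double bond, the single-bonded oxygen O6, and a second sulfur that links it to a benzene ring with an acetyl group para to that sulfur. The reactant is an ester of dithiocarbonic acid, with an allyl group on O6 and the aryl group on the second sulfur. O6 is joined to the methylene carbon C9, C9 to the methine carbon C4, and C4 by a double bond to the terminal methylene carbon C8. No substituent stands on any of these three carbons of the allyl group. The reaction carries this allyl group from oxygen to sulfur through a ring of six reacting atoms: S3, C2, O6, C9, C4 and C8. The aryl sulfur stands on C2, outside that ring. The new bond S3-C8 forms, and O6-C9 breaks. C2-O6 rises to a double bond and S3-C2 drops to a single bond. In the allyl part, C9-C4 rises to a double bond and C4-C8 drops to a single bond. The product is an isomer of the reactant: C2 now bears O6 as a carbonyl oxygen, S3 bears the allyl group through C8, and C9 is the new terminal methylene carbon. We have computed 33 reactions of this reaction's class ourselves and counted them into a card (a summary in numbers, counted over reactions of one class); as drawn, each of them is a [3,3] rearrangement of an O-allylic thiono compound to the S-allylic thiolo compound, drawn as one step; without exception they start from an O-allyl xanthate whose allyl part bears no group; where a reaction has more than one path, the card counts the one that passes through a boat-shaped saddle point. A barrier counts from the minimum at the reactant end of the path; all energies are electronic, at ωB97M-V/def2-TZVP//B3LYP-D3(BJ)/def2-SVP in the gas phase. The barriers on the card centre on a median of 30.0 kcal/mol and, for eight of ten, stay between 27.8 kcal/mol and 31.2 kcal/mol. The card's test on itself: each member is left out in turn and given the median of the others; the mean absolute error is 1.2 kcal/mol, and 85% of the estimates lie within two kcal/mol. Left out in its turn, this reaction is given 29.7 kcal/mol. For this reaction the calculation gives a barrier of 30.0 kcal/mol. This reaction's barrier falls inside the span of eight of ten of the card's barriers. The estimate came out 0.3 kcal/mol too low, a miss smaller than the card's mean error of 1.2 kcal/mol. At the saddle point, for S3-C8 the card's middle eight tenths run from 2.58 Å to 2.69 Å, the card's estimate is 2.61 Å, the calculated length 2.60 Å; for O6-C9 the card's middle eight tenths run from 1.90 Å to 1.93 Å, the card's estimate is 1.91 Å, the calculated length 1.90 Å.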